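How high is the barrier of this one elementary step: `C[C:3]([O:4][C@@H:8]1[C@@H](CNc2c(c(c2N(CC)CC)=O)=O)O[C@@H](n2cc(c(=O)[nH]c2=O)C)[CH2:9]1)=[O:5]>>CCN(c1c(=O)c(=O)c1NC[C@H]1O[C@@H](n2cc(c([nH]c2=O)=O)C)[CH:9]=[CH:8]1)CC.C[C:3]([OH:5])=[O:4]`?

As drawn, the step is a loss of acetic acid from an acetate. The reactant carries a five-membered ring with one oxygen in it. A six-membered ring is attached to that ring through a nitrogen atom, and a side chain on another ring carbon joins it, through a second nitrogen atom, to a four-membered ring with two carbonyl groups and a diethylamino group. C8 and C9 are neighbours in the oxygen-containing ring. C8 bears the acetate group through O4, and C9 is a methylene carbon with H9 as one of its two hydrogens.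

Two bonds break, C8-O4 and C9-H9, and one forms, O5-H9. O5 is the oxygen drawn doubly bonded to C3, and O4 is the oxygen drawn singly bonded to both C3 and C8. The products show the rest: C3-O5 becomes single, O4-C3 becomes double, and C9-C8 turns into a double bond inside the ring.

Is H9 nearer to C9 or to O5 at the saddle? And how long is C8-O4 in that structure? The optimised structure of the reactant has C8-O4 at 1.44 Å at the path's reactant end and C9-H9 measuring 1.09 Å at the reactant end. The saddle point shows O5-H9 measuring 1.26 Å and C8-O4 at 1.98 Å and C9-H9 at 1.34 Å. The acetic acid formed has O5-H9 of length 0.97 Å at the path's product end.

Wiberg bond orders come from GFN2-xTB. How much of each changing bond is present at the transition state? For the two bonds to H9, the structure has a bond order of 0.42 for C9-H9 at the saddle point and a bond order of 0.40 for O5-H9. For the departing oxygen, it has a bond order of 0.34 for C8-O4. Within the acetate group come a bond order of 1.41 for C3-O5 and a bond order of 1.48 for O4-C3. In the ring there is a bond order of 1.37 for C9-C8.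

What does this structure cost? A neural network potential named OrbMol v2 yielded energies and coordinates. The potential mimics ωB97M-V in def2-TZVPD. Electronic energies were corrected by a small network taught on similar steps at the potential's target DFT level. Values are gas-phase electronic energy, counted from the minimum on the reactant side. In the calculation, this step has a 48.7 kcal/mol barrier. And what is the balance between reactant and products? The calculation assigns the step an energy of reaction of 11.9 kcal/mol between the minima at either end, the products lying together as one complex. The barrier comes from one starting conformer. Electronic energies contain no zero-point energy, and a hydrogen moves in this step.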